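What is the barrier of this step, when one saddle point seems to carry several different numbers?

Begin with the groups around the reacting atoms, as drawn in `C/[CH:3]=[CH:7]\[CH2:9][O:5]/[CH:4]=[CH:8]/c1cccc(C#N)c1>>C[C@@H:3]([CH:7]=[CH2:9])[C@H:8](c1cccc(C#N)c1)[CH:4]=[O:5]`. A methyl group sits on C3, and a phenyl ring bearing a cyano group sits on C8. C3 is double-bonded to C7, and C8 is double-bonded to C4. C9 joins C7 to O5, and O5 joins C9 to C4, so the six atoms make a chain with C3 and C8 at its two ends.

Now read the change. C8-C3 forms and O5-C9 breaks. C4-O5 rises to a double bond, and C9-C7 rises to a double bond too. C8-C4 drops to a single bond, and C7-C3 drops to a single bond. The product carries an aldehyde group and the aryl ring on C8, and a vinyl group and the methyl group on C3.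

The step drawn here, read from left to right, is a Claisen-type [3,3]-sigmatropic rearrangement of an allyl vinyl or allyl aryl ether, sulfide or amine.

Before any calculation, what might one say about the height? The forecaster reasoned that the aryl ring on C8 would keep part of its conjugation at the saddle point. It reasoned that this would bring the barrier slightly below that of a bare allyl vinyl ether. The forecaster expected the new carbon-oxygen double bond to release energy, but it thought that losing the aryl conjugation in the product would forfeit some of that gain.

Now we need a convention for the numbers. The setting, unless another is named: electronic energy, ωB97M-V/def2-TZVP//B3LYP-D3(BJ)/def2-SVP, the gas phase, with a barrier measured from the reactant at its lowest located minimum.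

The calculation gives a barrier of 31.2 kcal/mol in electronic energy above the reactant at its lowest located minimum at ωB97M-V/def2-TZVP//B3LYP-D3(BJ)/def2-SVP in the gas phase. The blind forecast of 28.0 kcal/mol for the barrier in electronic energy above the reactant at its lowest located minimum at ωB97M-V/def2-TZVP//B3LYP-D3(BJ)/def2-SVP in the gas phase was 3.2 kcal/mol too low.

That is only the bare electronic energy, so let us go through the other kinds one at a time. Next comes a barrier of 29.7 kcal/mol in electronic energy with zero-point energy above the reactant at its lowest located minimum at ωB97M-V/def2-TZVP//B3LYP-D3(BJ)/def2-SVP in the gas phase. Enthalpy gives a barrier of 29.2 kcal/mol in enthalpy above the reactant at its lowest located minimum at ωB97M-V/def2-TZVP//B3LYP-D3(BJ)/def2-SVP in the gas phase. Free energy brings us to a barrier of 31.7 kcal/mol in free energy (harmonic, 1 atm) above the reactant at its lowest located minimum at ωB97M-V/def2-TZVP//B3LYP-D3(BJ)/def2-SVP in the gas phase. At B3LYP-D3(BJ)/def2-SVP in the gas phase, free energy (harmonic, 1 atm) in place of electronic energy moves the barrier, counted from the reactant at its lowest located minimum, by 0.5 kcal/mol: the two values count as about the same.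

The vibrations can also be treated differently. The treatment of low modes after Grimme gives each vibration an entropy between that of a harmonic oscillator and that of a free rotor, closer to the rotor the softer the vibration, while zero-point energy and enthalpy stay harmonic. That treatment yields a barrier of 30.9 kcal/mol in free energy (low modes after Grimme, 1 atm) above the reactant at its lowest located minimum at ωB97M-V/def2-TZVP//B3LYP-D3(BJ)/def2-SVP in the gas phase. The standard state is the remaining choice, and there we find a barrier of 31.7 kcal/mol in free energy (harmonic, 1 M) above the reactant at its lowest located minimum at ωB97M-V/def2-TZVP//B3LYP-D3(BJ)/def2-SVP in the gas phase. The low-mode counterpart is a barrier of 30.9 kcal/mol in free energy (low modes after Grimme, 1 M) above the reactant at its lowest located minimum at ωB97M-V/def2-TZVP//B3LYP-D3(BJ)/def2-SVP in the gas phase.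

You should also ask where the count starts. The path has a starting point of its own, the minimum at its reactant end. Counted from there, the step has a barrier of 30.7 kcal/mol in electronic energy above the minimum at the reactant end of the path at ωB97M-V/def2-TZVP//B3LYP-D3(BJ)/def2-SVP in the gas phase.

Finally, where does the step lead? The path ends with a reaction energy of -11.3 kcal/mol in electronic energy between the minima at the two ends of the path at ωB97M-V/def2-TZVP//B3LYP-D3(BJ)/def2-SVP in the gas phase. The same path shows a reaction energy of -7.9 kcal/mol in electronic energy between the minima at the two ends of the path at B3LYP-D3(BJ)/def2-SVP in the gas phase. The step also has a reaction energy of -14.4 kcal/mol in electronic energy between the reactant and the product, each at its lowest located minimum at ωB97M-V/def2-TZVP//B3LYP-D3(BJ)/def2-SVP in the gas phase. The blind forecast of -15.0 kcal/mol for the reaction energy in electronic energy between the reactant and the product, each at its lowest located minimum at ωB97M-V/def2-TZVP//B3LYP-D3(BJ)/def2-SVP in the gas phase was 0.6 kcal/mol too low, which counts as a hit.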